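`CCC/[CH:3]=[S+:8]/[O-:4].C[C:1]#[C:9]Br`

Two bonds to make, C3-C1 and O4-C9, in `CCC/[CH:3]=[S+:8]/[O-:4].C[C:1]#[C:9]Br>>CCC[C@@H:3]1[S:8][O:4][C:9](Br)=[C:1]1C`. No bond breaks outright: every atom attached at the start stays attached. C3-S8 drops to a single bond, and C1-C9 goes from triple to double as drawn. S8-O4 is drawn single on both sides.

Left partner, `CCC/[CH:3]=[S+:8]/[O-:4]`: C3 carries the propyl group and one hydrogen and is double-bonded to S8. S8 bears the formal plus charge, and O4, at the end of the chain, bears the formal minus. The reacting part is a chain of three atoms, C3, S8, O4, with a carbon at one end and an oxygen at the other. Right partner, `C[C:1]#[C:9]Br`: it offers the two ends of its triple bond, C1 with the methyl group and C9 with the bromine.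

Which end goes where? The product `CCC[C@@H:3]1[S:8][O:4][C:9](Br)=[C:1]1C` settles that: C3 is attached to C1, the methyl-bearing carbon, and O4 to C9, the bromine-bearing carbon. Three atoms plus two give a five-membered ring as drawn, running C3, S8, O4, C9, C1 and back to C3. In that ring S8 and O4 carry no formal charges, and S8 has two single bonds, one to C3 and one to O4. The one ring double bond is C1-C9, still holding the methyl group and the bromine. C3 is now a stereocentre, drawn with one configuration, holding the propyl group, a hydrogen, S8 and C1.

At the saddle point the reacting atoms form a ring of five atoms.

Energies are electronic, at B3LYP-D3(BJ)/def2-SVP; the barrier is counted from the complex of the two partners; each number in a solvent rests on single points at the gas-phase geometries and is set against the gas phase; 0.5 kcal/mol or less counts as about the same. The calculation gives this step a barrier of 18.3 kcal/mol in the gas phase. Acetonitrile raises the barrier by 1.9 kcal/mol in the conductor-like model and raises it by 0.8 kcal/mol in SMD. Toluene raises the barrier by 1.0 kcal/mol in the conductor-like model and raises it by 0.3 kcal/mol in SMD: the second counts as about the same as in the gas phase. Of the two solvents in the conductor-like model, acetonitrile gives the higher barrier, by 0.9 kcal/mol. By charge is meant the IAO charge. The labelled atoms are C3, S8 and O4 of the three-atom chain and C1 and C9 of the triple bond; at them C3-C1 and O4-C9 form, C3-S8 drops to a single bond and C1-C9 goes from triple to double. Signs aside, the labelled atoms bear 0.44 e less charge at the transition state than at the reactant end of the path. In every 100 steps computed alike whose labelled atoms bear over 0.10 e less charge, signs aside, at the transition state, acetonitrile in the conductor-like model lowers the barrier in 30, raises it in 35 and leaves it about the same in 35: this step belongs to the 35 with the higher barrier; in SMD acetonitrile raises this step's barrier. A basis as small as def2-SVP describes oxidised sulfur poorly. With the geometries unchanged, a better level, ωB97M-V/def2-TZVP, gives this step a gas-phase barrier of 26.0 kcal/mol.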